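Notes to self, straight from the drawing: `O=C1C[C@@]2(C[C@@H:5]3[C:4](=O)[O:7][C@H:2]2[CH:1]=[CH:8]3)C(=O)O1>>O=[C:4]=[O:7].O=C1C[C@@]2(C[CH:5]=[CH:8][CH:1]=[CH:2]2)C(=O)O1`

C5 carries one hydrogen, a methylene group and the carbonyl carbon C4, and its other neighbour is the alkene carbon C8. C2 carries one hydrogen and the ester oxygen O7, and its other neighbours are the alkene carbon C1 and a quaternary carbon. The methylene group on C5 runs to that same quaternary carbon. The carbocycle in the reactant has six atoms and one double bond. The quaternary carbon is also a member of an anhydride ring, a five-membered ring holding two carbonyl groups, the anhydride oxygen and a second methylene group. One of those carbonyl groups sits directly on the quaternary carbon, and the methylene group sits there too. The ester link runs from C5 through C4 and O7 to C2, with C4 keeping its carbonyl oxygen.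

In the reaction C5-C4 breaks and C2-O7 breaks, so C4 and O7 leave the carbocycle as carbon dioxide, in which O7-C4 rises to a double bond. In the ring, C5-C8 rises to a double bond, C1-C2 rises to a double bond, and C8-C1 drops to a single bond. C5 and C2 now each bear one hydrogen and belong to a diene.

Of this reaction's class 30 reactions are computed by us and summarised on a card (the numbers of one class's reactions, counted together); each is, as drawn, a retro-Diels-Alder loss of carbon dioxide from the bicyclic adduct of a 2-pyrone and an alkene; all of them start from the adduct of 2-pyrone, methyl 2-pyrone-3-carboxylate or methyl 2-pyrone-5-carboxylate, and an alkene that bears two or three groups on its double bond. Measured from the minimum at the reactant end of the path, every barrier here is an electronic energy at ωB97M-V/def2-TZVP//B3LYP-D3(BJ)/def2-SVP in the gas phase. The card's barriers have a median of 38.5 kcal/mol; eight of ten lie between 37.2 kcal/mol and 40.1 kcal/mol. For a member left out, the estimate by the others' median lies 1.2 kcal/mol from its calculated barrier on the mean; it comes within two kcal/mol for 93% of the members. Made without this reaction, the estimate is 38.4 kcal/mol. For this reaction the calculation gives a barrier of 39.5 kcal/mol. The range of eight in ten of the card's barriers has this one inside it. The estimate is 1.1 kcal/mol too low; this miss is about as large as the card's mean error, 1.2 kcal/mol. At the saddle point, eight of ten of the card's reactions show C5-C4 at 1.77 Å to 1.85 Å; estimate 1.81 Å, calculation 1.77 Å; eight of ten of the card's reactions show C2-O7 at 2.11 Å to 2.23 Å; estimate 2.17 Å, calculation 2.19 Å.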